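The question is by what path, and over what barrier, the reaction `C/[C:3](O)=[C:7](\C)[CH:5]=[C:8](N)N>>C[C:3]1(O)[C:8](N)(N)[CH:5]=[C:7]1C` runs.

Read the structures first. C3 carries a methyl group and a hydroxyl group, and C8 carries two amino groups. C7, bonded to C3, carries a second methyl group, and C5, which stands between C7 and C8, carries one hydrogen. C3 and C8 are thus the two ends of the four-carbon chain C3, C7, C5, C8. In the open chain C3 is double-bonded to C7 and C5 is double-bonded to C8, with a single bond between C7 and C5. The product is a four-membered ring of C3, C8, C5 and C7, and its one double bond joins C5 and C7. C3 keeps its methyl and hydroxyl groups and C8 keeps both amino groups, so each of them is now a saturated ring carbon. The two ends of the chain must be joined: C3-C8 forms. C3-C7 drops to a single bond, C7-C5 rises to a double bond, and C8-C5 drops to a single bond.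

The forecaster argued that a pericyclic closure of this kind should pass through a single transition state, so the path should run in one stage. The forecaster reasoned that the hydroxyl group on C3 and the two amino groups on C8 would lose their conjugation with the chain in the ring. The forecaster concluded that this loss and the new four-membered ring should make the closure clearly uphill. It reasoned that a strongly uphill step would place its transition state close to the product, so the transition state should be late. The forecaster thought that the disrupted conjugation would push the barrier above that of a bare closure, but it reasoned that the easy rotation of the substituted ends would offset this in part.

Now to the calculation: what follows is electronic energy at B3LYP-D3(BJ)/def2-SVP in the gas phase wherever nothing else is named, with each barrier counted from the minimum at the reactant end of the path. For the bonds, by bond order is meant the Wiberg bond order in the IAO basis, by charge the IAO charge.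

As to the shape of the path, the blind forecast that the path would run in one stage holds: the path runs in one stage. The two atoms to follow along it are C3 and C8. Where along the path does the transition state lie? The transition state lies at 42% of the stretch of the path in which the bonds change. At the saddle point the eye goes to the gap between C3 and C8 and to the height reached. 42% into the stretch of the path in which the bonds change, the electronic energy at B3LYP-D3(BJ)/def2-SVP in the gas phase stands at 51.7 kcal/mol above the minimum at the reactant end of the path; C3-C8 is 2.25 Å long (bond order 0.37). For the new bond, C3-C8 is half changed at 49% of the stretch of the path in which the bonds change. On the position of the saddle point, the blind forecast that the transition state would be late does not hold: judged by how far the bond changes have come, the transition state is early.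

How high is this saddle point? The calculation finds a barrier in electronic energy above the minimum at the reactant end of the path at B3LYP-D3(BJ)/def2-SVP in the gas phase that comes to 51.7 kcal/mol. Beside it stands a barrier in electronic energy above the minimum at the reactant end of the path at ωB97M-V/def2-TZVP//B3LYP-D3(BJ)/def2-SVP in the gas phase that comes to 51.1 kcal/mol. The blind forecast of 40.0 kcal/mol for the barrier in electronic energy above the minimum at the reactant end of the path at B3LYP-D3(BJ)/def2-SVP in the gas phase came out 11.7 kcal/mol too low.

Beyond the saddle point the same two atoms stay in view. 76% into the stretch of the path in which the bonds change, the electronic energy at B3LYP-D3(BJ)/def2-SVP in the gas phase stands at 40.0 kcal/mol above the minimum at the reactant end of the path; C3-C8 is 1.88 Å long (bond order 0.73). The last point to look at closes the stretch in which the bonds change. 100% into that stretch the energy stands at 29.3 kcal/mol; C3-C8 is 1.70 Å long (bond order 0.83). The point at 100% of that stretch is not the path's end: its energy stands 12.2 kcal/mol above the minimum at the product end of the path. In the calculation the step carries a reaction energy of 17.1 kcal/mol in electronic energy between the minima at the two ends of the path at B3LYP-D3(BJ)/def2-SVP in the gas phase.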